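Let us start with the bookkeeping, and you can follow it on the labelled reaction `C=[C:8]=[N+:1]=[CH-:5].[H][H]>>C=[CH:8][N:1]=[CH2:5]`. C5-Ha forms, C8-Hb forms, and Hb-Ha breaks. That is the whole list of bonds made and broken as drawn. Where do these atoms sit? In `C=[C:8]=[N+:1]=[CH-:5]` the carbon C5 carries the formal negative charge, the nitrogen N1 next to it carries the formal positive charge, and C8 is joined to N1 on the other side. The second molecule, `[H][H]`, brings the two hydrogen atoms Ha and Hb. One hydrogen goes to each carbon end, and the product is `C=CN=C`, with no formal charges left.

What does the saddle point look like? Count the reacting atoms: C5, N1, C8, Hb and Ha. At the saddle point they form a ring of five atoms.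

Now you have arrived at the question that the structures alone leave open. How high is the barrier for this step? And how much does that number move when the level is changed while the geometries stay as they are? Before any number, the convention: what follows is electronic energy at B3LYP-D3(BJ)/def2-SVP in the gas phase wherever nothing else is named, with each barrier counted from the separated molecules. The saddle point and the minima on both sides were optimised at that level, and every other level is a single point on them.

At the geometry's own level the calculation gives a barrier in electronic energy above the separated molecules at B3LYP-D3(BJ)/def2-SVP in the gas phase that comes to 7.2 kcal/mol. Take next the level that is closest in name. There the calculation gives a barrier in electronic energy above the separated molecules at B3LYP/def2-SVP//B3LYP-D3(BJ)/def2-SVP in the gas phase that comes to 9.2 kcal/mol. As for the shift, going from B3LYP-D3(BJ)/def2-SVP to B3LYP/def2-SVP//B3LYP-D3(BJ)/def2-SVP, in electronic energy in the gas phase, raises the barrier, counted from the separated molecules, by 2.0 kcal/mol.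

What comes with a different name and a different basis set? The calculation gives a barrier in electronic energy above the separated molecules at M06-2X/def2-TZVP//B3LYP-D3(BJ)/def2-SVP in the gas phase that comes to 12.0 kcal/mol. Against the geometry's own level, going from B3LYP-D3(BJ)/def2-SVP to M06-2X/def2-TZVP//B3LYP-D3(BJ)/def2-SVP, in electronic energy in the gas phase, raises the barrier, counted from the separated molecules, by 4.8 kcal/mol.

One level remains, with the same basis set as the one just seen. Here the calculation gives a barrier in electronic energy above the separated molecules at ωB97M-V/def2-TZVP//B3LYP-D3(BJ)/def2-SVP in the gas phase that comes to 9.5 kcal/mol. For this last comparison, going from B3LYP-D3(BJ)/def2-SVP to ωB97M-V/def2-TZVP//B3LYP-D3(BJ)/def2-SVP, in electronic energy in the gas phase, raises the barrier, counted from the separated molecules, by 2.3 kcal/mol.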